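`[H]/N=[C:9](C)\[C:2](=N\[H])[C:4](O)=[CH2:7]`

What sits at the reacting atoms as drawn? C9 bears a methyl group and an imino group, whose nitrogen carries one hydrogen. C2, its neighbour in the chain, bears a second imino group of the same kind. C4, the next carbon, bears a hydroxyl group, and it is joined by a double bond to C7, a methylene end, so C4 and C7 make up an enol. The molecule is an open chain of five carbons, counted with the methyl group, and the step is `[H]/N=[C:9](C)\[C:2](=N\[H])[C:4](O)=[CH2:7]>>[H]/N=[C:9](/C)[CH2:7][C:4](O)=[C:2]=N`. Steps of two public data sets, computed anew, with the same pattern of forming, breaking and order-changing bonds between the same elements make up its class.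

Which bonds change between the labelled atoms? One bond forms and one breaks. C9-C7 forms, joining the imino carbon C9 to the methylene end. C2-C9 breaks, and C9 leaves C2, taking its methyl and imino groups along. Two further bonds change their order: C2-C4 rises to a double bond, and C4-C7 drops to a single bond. The bonds to hydrogen stay as drawn: every hydrogen stands on the same atom on both sides, and the two molecules are isomers.

Which atoms make up the reacting centre? At the saddle point C9, C2, C4 and C7 form a ring of four atoms, and all four changing bonds are its sides.

What is new in the product? C2 now bears two double bonds, one to C4 and one to its nitrogen, which keeps its hydrogen. C7 is now a methylene group between C4 and C9, inside the chain. C4 keeps its hydroxyl group.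

On geometries from B3LYP-D3(BJ)/def2-SVP throughout: electronic energies in the gas phase, with barriers from the minimum at the reactant end of the path. Between M06-2X/def2-TZVP and ωB97M-V/def2-TZVP this step's barrier moves by +2.0 kcal/mol: from 92.3 kcal/mol to 94.3 kcal/mol. Of its class 808 steps are computed alike: for them that move has a median of +0.4 kcal/mol, and eight of ten lie between -1.1 kcal/mol and +2.2 kcal/mol: this step lies inside that span. Between M06-2X/def2-TZVP and ωB97M-V/def2-TZVP the class's median move is small, +0.4 kcal/mol: on a next step of this class computed alike it is the allowance that counts: 1.8 kcal/mol around the barrier at M06-2X/def2-TZVP with the median added, as in eight of ten or more of these steps. On this step itself 92.3 kcal/mol with the median added gives 92.7 kcal/mol, 1.6 kcal/mol from the 94.3 kcal/mol at ωB97M-V/def2-TZVP: within that allowance; taken as it is, the barrier at M06-2X/def2-TZVP misses that at ωB97M-V/def2-TZVP by 2.0 kcal/mol; this step is one of the 808 steps counted.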